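`CC(C)/[CH:6]=[S+:4]/[O-:9].CN(C)C(=O)[CH:3]=[CH2:8]>>CC(C)[C@@H:6]1[S:4][O:9][CH2:8][C@H:3]1C(=O)N(C)C`

`CC(C)/[CH:6]=[S+:4]/[O-:9].CNC(=O)[CH:3]=[CH2:8]>>CNC(=O)[C@@H:3]1[C@@H:6](C(C)C)[S:4][O:9][CH2:8]1`

Read from left to right, both reactions drawn here are of one class: each is a 1,3-dipolar cycloaddition of a sulfine (a thiocarbonyl oxide) to an alkene.

The single change between the two structures lies on the amide nitrogen: in the dimethylcarbamoyl member it bears two methyl groups, in the methylcarbamoyl member one methyl group and one hydrogen. The carbamoyl group that holds this nitrogen sits on C3, an atom that gains a bond; the changed methyl group stands further off, with the carbonyl carbon and the nitrogen between it and C3. The sulfine is the same in both members: its carbon C6 bears an isopropyl group and a hydrogen, its sulfur S4 is drawn with a formal positive charge and a double bond to C6, and its oxygen O9 is drawn with a formal negative charge. The alkene in each member has C3 as its substituted carbon and C8 as its methylene end. Two bonds form, C6-C3 and O9-C8. C6-S4 drops to a single bond, C3-C8 drops to a single bond, and the formal charges on S4 and O9 are gone in the products. Each product is a saturated five-membered ring of C6, S4, O9, C8 and C3, with the isopropyl group on C6 and the carbamoyl group on C3, and with both of these carbons drawn as stereocentres.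

The zero of both barriers is the separated molecules; at 1.0 kcal/mol or less a gap counts as too close to call; electronic energy and the gas phase hold for every barrier here; the geometries come from B3LYP-D3(BJ)/def2-SVP for both levels. At B3LYP/def2-SVP one finds a barrier of 17.4 kcal/mol for the dimethylcarbamoyl member and of 15.7 kcal/mol for the methylcarbamoyl member; the methylcarbamoyl member's is the lower by 1.7 kcal/mol. The dimethylcarbamoyl member's barrier stands at 5.6 kcal/mol and the methylcarbamoyl member's at 5.4 kcal/mol at B3LYP-D3(BJ)/def2-SVP: the two lie 0.2 kcal/mol apart, too close to call. Set against B3LYP/def2-SVP, B3LYP-D3(BJ)/def2-SVP moves the dimethylcarbamoyl member's barrier by -11.8 kcal/mol and the methylcarbamoyl member's by -10.3 kcal/mol; the gap between the two, counted as the methylcarbamoyl member's barrier less the dimethylcarbamoyl member's, changes from -1.7 kcal/mol to -0.2 kcal/mol, by 1.5 kcal/mol. For the 436 pairs counted in this class, which 356 reactions make up, the same change of level moves a barrier by 10.2 kcal/mol in the median and a pair's gap by 0.6 kcal/mol, sizes without sign; eight of ten gaps move by 1.1 kcal/mol or less; where the gap is called at B3LYP/def2-SVP, in 280 pairs, the order holds at B3LYP-D3(BJ)/def2-SVP in 250, turns in none and is too close to call in 30; the count holds this pair too. If a further pair of this class is in question, the gap at B3LYP-D3(BJ)/def2-SVP is usually found within 1.1 kcal/mol of the gap at B3LYP/def2-SVP; a barrier by itself moves by 10.2 kcal/mol in the median, at least twice as far as a gap (0.6 kcal/mol); none of these numbers says how accurate either level is. The gap of this pair moves by 1.5 kcal/mol, which lies beyond the 1.1 kcal/mol of eight in ten; and the order that is called at B3LYP/def2-SVP cannot be called at B3LYP-D3(BJ)/def2-SVP.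

How often such an estimate holds was counted on some computed cases of the class; for further cases it may hold less often.

Each member's transition state is the exo one; the endo paths are not compared here. The def2-SVP basis is too small for the bonds of oxidised sulfur. The barriers are better taken from ωB97M-V/def2-TZVP, which on the same geometries gives 17.8 kcal/mol for the dimethylcarbamoyl member and 17.3 kcal/mol for the methylcarbamoyl member.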